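How high is the barrier for the step drawn here, on a cobalt complex that holds a hydride and an alkene together? The step is this one: `[CoH:5]<-1(<-[CH2:4]=[CH:2]1CN(c1nc(nc(n1)C)Nc1ccc(cc1)C)CC=C)(<-[C-:3]#[O+])(<-[C-]#[O+])<-[C-]#[O+]>>[Co:5](<-[C-:3]#[O+])([C@@H:2]([CH3:4])CN(c1nc(C)nc(n1)Nc1ccc(cc1)C)CC=C)(<-[C-]#[O+])<-[C-]#[O+]`

What happens here is a hydride shift from cobalt to the end carbon of a bound alkene. In the starting complex Co5 carries three carbon monoxide ligands, and H5 sits on the same metal. The alkene is C2-C4, with C4 at its end; C2 bears an aminomethyl group whose nitrogen also holds an allyl group and a triazine ring, and that ring carries a methyl group and a para-tolylamino group. This is one step of the cycle, from a complex treated as already formed. One arrangement of the ligands was computed, and no other reactive group of the molecule was tried. Behind both geometries and energies stands a neural network potential, OrbMol v2; OrbMol v2 aims to copy ωB97M-V/def2-TZVPD, and a small network taught at this level on like steps corrected energies and geometries alike. The complex was taken as a singlet at all three points.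

The forecaster was given the drawing, the kind of step, the method and a note on the starting form, but no number. The forecaster read the metal as electronically saturated, with H5 on the axis opposite the carbonyl C3 and the alkene lying in the equatorial belt, roughly perpendicular to the cobalt-hydrogen bond. It reasoned that the alkene had to turn about its bond to the metal before C4 could reach H5, at a cost in back-donation, while the hydride bent off the axis and the carbonyls moved toward a sawhorse shape. It judged hydrogen migration on cobalt to be usually easy, because the hydride moves with a nondirectional orbital and the metal-hydrogen bond is fairly weak. It took C4 as unhindered and expected the aminomethyl group on C2 to add only some crowding at the metal. It also expected the strongly accepting carbonyls to make the hydrogen less hydridic without raising the barrier much. For the product it reasoned that the new methyl group on C4 could lend a carbon-hydrogen bond to the vacant site, and it weighed the strong bond gained against a crowded branched alkyl and the lost hold on the alkene, which led it to a mildly uphill result. It pictured the saddle point as early to central, with H5 still near cobalt and C4-H5 still long.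

Gas-phase electronic energy is meant, measured from the starting form. The path crosses a saddle point 11.6 kcal/mol above the start. The path was followed from a single starting conformer. For the barrier the guess came to 10.0 kcal/mol, 1.6 kcal/mol too low. The second minimum sits 5.0 kcal/mol above the first, and that minimum faces an activation barrier of 6.6 kcal/mol for the way back. The forecast of 3.0 kcal/mol for the end minus the start turned out 2.0 kcal/mol too low. Electronic energies hold no zero-point energy, and a hydrogen moves in this step.

The shape of the complex along the path comes first. At the start the alkene lies across the line from Co5 to H5, and at the saddle point it is still partly turned. At the start C3 stands opposite H5 on Co5, and at the end it stands beside H5. The angle C2-Co5-H5 measures 85° at the saddle point, and at the transition state the angle Co5-H5-C4 comes to 84°.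

The bonds at the moving hydrogen come next. C4-H5 forms, and Co5-H5 and Co5-C4 pass into an agostic contact. Co5-H5 is 1.46 Å in the first minimum, 1.50 Å in the transition state and 1.75 Å in the second minimum. Co5-C4 passes from 2.06 Å in the first minimum to 2.09 Å at the saddle and to 2.20 Å in the second minimum. C4-H5 runs from 1.62 Å at the saddle to 1.17 Å in the second minimum. The forecast of 1.70 Å for C4-H5 in the transition state ended up 0.08 Å too long, and the guess for Co5-H5 at the saddle point, 1.53 Å, proved 0.03 Å too long.

The rest of the frame moves along with the hydrogen. C2-C4 is 1.39 Å in the first minimum, 1.41 Å in the transition state and 1.50 Å in the second minimum. Co5-C2 is 2.08 Å at the saddle and 1.98 Å in the second minimum. At the transition state Co5-C3 is 1.79 Å; it is 1.84 Å in the first minimum and 1.78 Å in the second minimum. At the end H5 and C4 are held by Co5 in an agostic contact that is not drawn. The calculation did not choose which carbon ends on cobalt; the drawing set it.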